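How high is the barrier of the step `[CH2:2]=[CH:6][CH:5]=[CH2:9].c1cncc(C[CH:8]=[O:4])c1>>c1cncc(C[C@@H:8]2[CH2:2][CH:6]=[CH:5][CH2:9][O:4]2)c1` at each level of theory applied to its saddle point, and how far does each value lie from the value at the level of the geometry?

The bonds change in a ring of six atoms at the saddle point: C2, C6, C5, C9, O4 and C8, in that sequence around the ring, and the transition state is endo. C2 and C9 are the two end carbons of `[CH2:2]=[CH:6][CH:5]=[CH2:9]`. C8 and O4 are the carbon and the oxygen of the aldehyde group of `[O:4]=[CH:8]Cc1cccnc1`, and a methylene group links C8 to the pyridine ring. Two bonds form, C2-C8 and C9-O4. C8-O4 drops to a single bond, C2-C6 and C5-C9 drop to single bonds, and C6-C5 rises to a double bond, as the product `C1=CC[C@@H](Cc2cccnc2)OC1` shows. The step drawn here, read from left to right, is a hetero-Diels-Alder reaction of a diene with a heterodienophile.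

The saddle point and the minima on both sides were optimised at B3LYP-D3(BJ)/def2-SVP, and every other level is a single point on those geometries. What barrier does each level give, and what reaction energy? How large is each shift against the geometry's own level? The setting, unless another is named: electronic energy, B3LYP-D3(BJ)/def2-SVP, the gas phase, with a barrier measured from the separated molecules.

The geometry's own level yields an 18.6 kcal/mol barrier at B3LYP-D3(BJ)/def2-SVP in the gas phase, in electronic energy, above the separated molecules. Two single points change the basis set alone. One of them yields a 17.7 kcal/mol barrier at B3LYP-D3(BJ)/6-31G(d)//B3LYP-D3(BJ)/def2-SVP in the gas phase, in electronic energy, above the separated molecules. The other yields a 22.4 kcal/mol barrier at B3LYP-D3(BJ)/def2-TZVP//B3LYP-D3(BJ)/def2-SVP in the gas phase, in electronic energy, above the separated molecules. Two further single points keep the basis set of the optimisation and change the method. The calculation arrives at a 16.3 kcal/mol barrier at PBE0-D3(BJ)/def2-SVP//B3LYP-D3(BJ)/def2-SVP in the gas phase, in electronic energy, above the separated molecules for one of these. The other brings a 21.6 kcal/mol barrier at ωB97X-D/def2-SVP//B3LYP-D3(BJ)/def2-SVP in the gas phase, in electronic energy, above the separated molecules. The remaining single point changes method and basis set at once. It yields a 22.6 kcal/mol barrier at M06-2X/6-311+G(d,p)//B3LYP-D3(BJ)/def2-SVP in the gas phase, in electronic energy, above the separated molecules.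

Now the reaction energies, in the same sequence of levels. The geometry's own level supplies a reaction energy of -28.8 kcal/mol at B3LYP-D3(BJ)/def2-SVP in the gas phase, in electronic energy, between the separate, relaxed molecules of the two sides. The two changes of basis set supply a reaction energy of -28.5 kcal/mol at B3LYP-D3(BJ)/6-31G(d)//B3LYP-D3(BJ)/def2-SVP in the gas phase, in electronic energy, between the separate, relaxed molecules of the two sides and a reaction energy of -21.3 kcal/mol at B3LYP-D3(BJ)/def2-TZVP//B3LYP-D3(BJ)/def2-SVP in the gas phase, in electronic energy, between the separate, relaxed molecules of the two sides. The next single point supplies a reaction energy of -37.5 kcal/mol at PBE0-D3(BJ)/def2-SVP//B3LYP-D3(BJ)/def2-SVP in the gas phase, in electronic energy, between the separate, relaxed molecules of the two sides. After it stands a reaction energy of -34.4 kcal/mol at ωB97X-D/def2-SVP//B3LYP-D3(BJ)/def2-SVP in the gas phase, in electronic energy, between the separate, relaxed molecules of the two sides. The remaining single point supplies a reaction energy of -30.1 kcal/mol at M06-2X/6-311+G(d,p)//B3LYP-D3(BJ)/def2-SVP in the gas phase, in electronic energy, between the separate, relaxed molecules of the two sides.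

The shifts against the geometry's own level come in that sequence too. For the first change of basis set, going from B3LYP-D3(BJ)/def2-SVP to B3LYP-D3(BJ)/6-31G(d)//B3LYP-D3(BJ)/def2-SVP, in electronic energy in the gas phase, moves the barrier, counted from the separated molecules, by 0.9 kcal/mol: the two values count as about the same. For the second, going from B3LYP-D3(BJ)/def2-SVP to B3LYP-D3(BJ)/def2-TZVP//B3LYP-D3(BJ)/def2-SVP, in electronic energy in the gas phase, raises the barrier, counted from the separated molecules, by 3.8 kcal/mol. Among the changes of method on the basis set of the optimisation, going from B3LYP-D3(BJ)/def2-SVP to PBE0-D3(BJ)/def2-SVP//B3LYP-D3(BJ)/def2-SVP, in electronic energy in the gas phase, lowers the barrier, counted from the separated molecules, by 2.3 kcal/mol. Likewise, going from B3LYP-D3(BJ)/def2-SVP to ωB97X-D/def2-SVP//B3LYP-D3(BJ)/def2-SVP, in electronic energy in the gas phase, raises the barrier, counted from the separated molecules, by 3.0 kcal/mol. Finally, going from B3LYP-D3(BJ)/def2-SVP to M06-2X/6-311+G(d,p)//B3LYP-D3(BJ)/def2-SVP, in electronic energy in the gas phase, raises the barrier, counted from the separated molecules, by 4.0 kcal/mol.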